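What could the forecaster see, and what not? It had the drawn structures, the bonds that change, and the name of the method and the medium; it had no number from the calculation. The reaction is `[H]/N=[CH:3]/[NH:7][C:1](=O)[OH:9]>>[H]/N=[CH:3]/[OH:9].O=[C:1]=[NH:7]`. In the reactant `[H]/N=[CH:3]/[NH:7][C:1](=O)[OH:9]`, N7 is bonded to both C3 and C1, and O9 is the hydroxyl oxygen on C1. In the products `[H]/N=[CH:3]/[OH:9]` and `[NH:7]=[C:1]=O`, O9 sits on C3, and N7 and C1 belong to the second molecule. Between these pictures C3-O9 forms, N7-C3 breaks and C1-O9 breaks. The reacting atoms O9, C1, N7 and C3 make a ring of four atoms at the transition state.

What did the forecaster make of that? The forecaster reasoned that a four-centre rearrangement of this kind should be costly, because the lone pair on O9 would meet C3 at an angle poor for overlap. It reasoned that the nitrogen lone pair on N7 could give little to the new multiple bonding while the ring was still closed. The forecaster thought that the groups would help only in part: C3 should accept attack because it carries an imine nitrogen, and the hydroxyl oxygen should serve as an internal nucleophile. Against this the forecaster held that the amide-like sharing between N7 and C1 would have to be given up (a mistake, since that bond becomes a full double bond in the drawn product), and that the carbon-nitrogen bond to be broken should be strong. The forecaster judged that the products would stand somewhat above the reactant, so the transition state should be central. It expected the forming bond to be still long there and the breaking bond to be stretched but present.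

What must be known before any of this can be tested? To begin with, the geometry of the ring. The calculation gives lengths of 1.65 Å for C3-O9 and 1.79 Å for N7-C3 and 1.66 Å for C1-O9 at the transition state. How much bonding do those lengths carry? A definition is needed here: the bond orders are of Wiberg's kind, in the IAO basis and the charges are IAO charges, at B3LYP-D3(BJ)/def2-SVP on the data set's geometries. The calculation then gives a C3-O9 bond order of 0.59 at the transition state, with an N7-C3 bond order of 0.51 and a C1-O9 bond order of 0.55. On the two breaking bonds: the bond order of N7-C3 at the transition state, 0.51, and that of C1-O9, 0.55, are about the same. The fourth side of the ring shows an N7-C1 bond order of 1.47 at the transition state. On how far the change has come: on average the three forming and breaking bonds stand at 52% of their change in bond order.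

How high does this ring stand? The convention comes before the answer: barriers are counted from the reactant as the data set optimised it on its own; unless something else is named they are given in electronic energy, in the gas phase, at B3LYP-D3/TZVP. The energies are the RGD1 data set's own, at B3LYP-D3/TZVP; the set assigned the saddle point to this reaction with a trained classifier and reports no path followed from it at a DFT level; bond orders and charges are ours, at B3LYP-D3(BJ)/def2-SVP on the data set's geometries. The calculation gives a barrier of 71.7 kcal/mol in electronic energy at B3LYP-D3/TZVP in the gas phase (above the reactant as the data set optimised it on its own). And the two sides against each other? The calculation gives a reaction energy of 21.5 kcal/mol in electronic energy at B3LYP-D3/TZVP in the gas phase (between the molecules of the two sides, each as the data set optimised it on its own). For the way back it gives a reverse barrier of 50.2 kcal/mol in electronic energy at B3LYP-D3/TZVP in the gas phase (above the separate products, each as the data set optimised it on its own).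

Now the verdicts, item by item. On the look of the saddle point: the blind forecast that the transition state would be central holds: the transition state is central. On the forming bond: the blind forecast of 1.95 Å for C3-O9 at the transition state came out 0.30 Å too long. On the breaking carbon-nitrogen bond: the forecast of 1.70 Å for N7-C3 came out 0.09 Å too short, which counts as a hit. On the height: the blind forecast of 42.0 kcal/mol for the barrier in electronic energy at B3LYP-D3/TZVP in the gas phase (above the reactant as the data set optimised it on its own) came out 29.7 kcal/mol too low.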